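`CCC[C@@H:8]([CH:1]=[CH2:2])[O:7][C:4](C(F)(F)F)=[NH:3]`

How high is the barrier of this step, and how far does that number depend on the level of theory?

Start with the ring in which the bonds change: at the saddle point of this step, the six reacting atoms N3, C4, O7, C8, C1 and C2 form that ring, in the step `CCC[C@@H:8]([CH:1]=[CH2:2])[O:7][C:4](C(F)(F)F)=[NH:3]>>CCC/[CH:8]=[CH:1]/[CH2:2][NH:3][C:4](C(F)(F)F)=[O:7]`. At the saddle point the ring is a chair.

Now read the two ends of the step. In the reactant, O7 links C4 to C8. C4 bears the trifluoromethyl group and a double bond to N3, while C8 bears a propyl chain and the carbon pair C1 and C2, joined by a double bond. In the product, N3 is bonded to C2 and O7 is bonded to C4 alone. So N3-C2 forms and O7-C8 breaks. C4-O7 rises to a double bond and N3-C4 drops to a single bond. On the carbon side, C8-C1 rises to a double bond and C1-C2 drops to a single bond.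

As drawn, from left to right, this step is a [3,3]-sigmatropic rearrangement of an allylic imidate to an amide (the Overman type).

The calculation located the saddle point and the minima on both sides at B3LYP-D3(BJ)/def2-SVP in the gas phase. Every other level here is a single point on those structures. What does each of these levels do to the barrier at this saddle point? How high is the barrier at each? And what reaction energy does each give?

Unless the sentence names something else, read every energy as electronic energy at B3LYP-D3(BJ)/def2-SVP in the gas phase and every barrier as measured from the reactant at its lowest located minimum.

Take the shifts one at a time, beginning with a change of functional on the same basis set: from B3LYP-D3(BJ)/def2-SVP to PBE0-D3(BJ)/def2-SVP//B3LYP-D3(BJ)/def2-SVP the barrier, counted from the reactant at its lowest located minimum, rises by 3.8 kcal/mol; both barriers are in electronic energy in the gas phase. Now change the basis set as well, to the one that the next two levels share: from B3LYP-D3(BJ)/def2-SVP to ωB97X-D/def2-TZVP//B3LYP-D3(BJ)/def2-SVP the barrier, counted from the reactant at its lowest located minimum, rises by 5.9 kcal/mol; both barriers are in electronic energy in the gas phase. With that basis set and the second functional of the pair, from B3LYP-D3(BJ)/def2-SVP to ωB97M-V/def2-TZVP//B3LYP-D3(BJ)/def2-SVP the barrier, counted from the reactant at its lowest located minimum, rises by 5.7 kcal/mol; both barriers are in electronic energy in the gas phase. The last level has a basis set of its own: from B3LYP-D3(BJ)/def2-SVP to M06-2X/6-311+G(d,p)//B3LYP-D3(BJ)/def2-SVP the barrier, counted from the reactant at its lowest located minimum, rises by 6.6 kcal/mol; both barriers are in electronic energy in the gas phase.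

Now the barriers themselves, in the same order. The starting point is a 29.4 kcal/mol barrier above the reactant at its lowest located minimum, in electronic energy at B3LYP-D3(BJ)/def2-SVP in the gas phase. Next comes a 33.2 kcal/mol barrier above the reactant at its lowest located minimum, in electronic energy at PBE0-D3(BJ)/def2-SVP//B3LYP-D3(BJ)/def2-SVP in the gas phase. The pair with the shared basis set opens with a 35.3 kcal/mol barrier above the reactant at its lowest located minimum, in electronic energy at ωB97X-D/def2-TZVP//B3LYP-D3(BJ)/def2-SVP in the gas phase. Its second member gives a 35.1 kcal/mol barrier above the reactant at its lowest located minimum, in electronic energy at ωB97M-V/def2-TZVP//B3LYP-D3(BJ)/def2-SVP in the gas phase. The list closes with a 36.0 kcal/mol barrier above the reactant at its lowest located minimum, in electronic energy at M06-2X/6-311+G(d,p)//B3LYP-D3(BJ)/def2-SVP in the gas phase.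

The two ends of the step remain, level by level. The calculation starts from a -19.7 kcal/mol reaction energy between the reactant and the product, each at its lowest located minimum, in electronic energy at B3LYP-D3(BJ)/def2-SVP in the gas phase. Next stands a -21.1 kcal/mol reaction energy between the reactant and the product, each at its lowest located minimum, in electronic energy at PBE0-D3(BJ)/def2-SVP//B3LYP-D3(BJ)/def2-SVP in the gas phase. The shared basis set brings a -18.4 kcal/mol reaction energy between the reactant and the product, each at its lowest located minimum, in electronic energy at ωB97X-D/def2-TZVP//B3LYP-D3(BJ)/def2-SVP in the gas phase. Its second functional brings a -16.1 kcal/mol reaction energy between the reactant and the product, each at its lowest located minimum, in electronic energy at ωB97M-V/def2-TZVP//B3LYP-D3(BJ)/def2-SVP in the gas phase. Last comes a -16.2 kcal/mol reaction energy between the reactant and the product, each at its lowest located minimum, in electronic energy at M06-2X/6-311+G(d,p)//B3LYP-D3(BJ)/def2-SVP in the gas phase.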